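Student: If a diaminocyclopropane meets methanimine and the small ring opens onto the imine carbon, where along the way does the energy peak, and what are the bonds doing there?

Tutor: Start with what the drawings show. The first partner, `N[CH:5]1C[CH:1]1[NH2:9]`, is a three-membered carbon ring in which two neighbouring carbons, C5 and C1, each carry an amino group. The nitrogen on C1 is N9, and H9 is one of its hydrogens. The second partner, `[NH:2]=[CH2:3]`, is just a methylene end, C3, doubly bonded to the nitrogen N2. In the product, `[H]/[N:9]=[CH:1]/C[CH:5](N)[CH2:3][NH2:2]`, the ring is gone. The bond C5-C3 forms, and N2-H9 forms as well. The ring bond C5-C1 breaks, and N9-H9 breaks. C1-N9 rises to a double bond, and C3-N2 drops to a single bond. The reacting atoms make a ring of six at the transition state.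

What would one expect from the structures alone? The forecaster pictured the ring bond attacking the imine carbon, so that the making of C5-C3 would come before the cleavage of C5-C1. It reasoned that the lone pair on N9 would push into the breaking ring bond, and that positive character should then build on N9. The forecaster thought the hydrogen would move last, after the saddle point, so that the path would run in two stages: carbon framework, then hydrogen. It judged that the transition state would be central. On the height, the forecaster argued that the amino group and the opening of the small ring should help, while it thought that breaking a sigma bond and carrying the hydrogen across would cost energy.

Now the calculation. Two conventions before anything else: the level is B3LYP-D3(BJ)/def2-SVP in the gas phase and the energies are given in electronic energy, unless something else is named; a barrier is counted from the complex of the two partners; and the bond orders are of Wiberg's kind, in the IAO basis.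

The place to look is the top of the climb, with an eye on all four forming or breaking bonds of the six-atom ring: at 46% of the stretch of the path in which the bonds change the electronic energy at B3LYP-D3(BJ)/def2-SVP in the gas phase is 37.1 kcal/mol above the complex of the two partners, with C5-C3 at 2.29 Å (bond order 0.35), N2-H9 at 1.50 Å (0.29), C5-C1 at 2.10 Å (0.36), N9-H9 at 1.14 Å (0.61). The height of that point is the answer to your question, and the calculation finds a 37.1 kcal/mol barrier in electronic energy above the complex of the two partners at B3LYP-D3(BJ)/def2-SVP in the gas phase. Energies on the same geometries with the second functional give a 48.5 kcal/mol barrier in electronic energy above the complex of the two partners at ωB97M-V/def2-TZVP//B3LYP-D3(BJ)/def2-SVP in the gas phase. Concerning the height, the blind forecast of 28.0 kcal/mol for the barrier in electronic energy above the complex of the two partners at B3LYP-D3(BJ)/def2-SVP in the gas phase was 9.1 kcal/mol too low.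

On the location of the saddle point, the blind forecast that the transition state would be central does not hold: judged by how far the bond changes have come, the transition state is early.

Next, the hydrogen. It sits between two nitrogens, and the question is how its two bonds behave relative to each other: along the path N9-H9 and N2-H9 change together. The blind forecast that the path would run in two stages does not hold: along the path the bonds change in one stage.

As for the two carbon-carbon bonds and their sequence, the forecast that C5-C3 would change before C5-C1 along the path has the numbers leaning against it: the bond orders at the saddle point put the breaking of C5-C1 ahead, though the lead is not large enough on every measure for a firm call.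

Finally, go to the product end and look at what remains of the old ring bond and where H9 now sits: at 97% of the stretch of the path in which the bonds change the electronic energy at B3LYP-D3(BJ)/def2-SVP in the gas phase is 11.6 kcal/mol below the complex of the two partners, with C5-C3 at 1.78 Å (bond order 0.88), N2-H9 at 1.03 Å (0.85), C5-C1 at 2.34 Å (0.03), N9-H9 at 1.86 Å (0.07).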